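At the saddle point of the reaction `N#CC/[CH:8]=[S+:9]/[O-:4].C[C:1]#[C:3]Br>>C[C:1]1=[C:3](Br)[C@H:8](CC#N)[S:9][O:4]1`, the reacting atoms form a ring of five atoms: C8, S9 and O4 of one molecule, C1 and C3 of the other. As drawn, from left to right, this step is a 1,3-dipolar cycloaddition of a sulfine (a thiocarbonyl oxide) to an alkyne. The sulfine `N#CC/[CH:8]=[S+:9]/[O-:4]` brings a chain of three atoms to this ring. C8 is doubly bonded to S9, and S9 is singly bonded to O4; S9 carries a formal positive charge, O4 carries a formal negative charge, and the molecule as a whole is neutral. Besides S9, C8 bears one hydrogen and a cyanomethyl group, in which a methylene carbon links C8 to the cyano group. The cyano group is drawn with the same triple bond on both sides of the reaction. The alkyne `C[C:1]#[C:3]Br` brings two atoms, joined by the triple bond C3-C1. C1 bears a methyl group and C3 bears a bromine atom, and neither carbon bears hydrogen. Two bonds form in this step: C8-C3 joins the carbon end of the sulfine to the bromine-bearing alkyne carbon, and O4-C1 joins the oxygen end to the methyl-bearing alkyne carbon. C8-S9 drops to a single bond, and C3-C1 drops to a double bond. S9 and O4 are joined by a bond drawn single on both sides of the reaction, and no bond breaks as drawn. The product `C[C:1]1=[C:3](Br)[C@H:8](CC#N)[S:9][O:4]1` is a neutral five-membered ring in which sulfur and oxygen are neighbours and the formal charges are gone. Its new double bond carries the methyl group on C1 and the bromine atom on C3, O4 now bears C1 and S9, and C8 is a stereocentre bearing hydrogen, the cyanomethyl group, C3 and S9. In this class two molecules meet at the saddle point; level, geometries and harmonic frequencies: B3LYP-D3(BJ)/def2-SVP; ideal gases, 298.15 K, 1 atm each; barriers count from the separated molecules. Added here are the changes in zero-point energy and thermal enthalpy and the entropy term, which is minus the temperature times the change in entropy. The barrier goes from 8.3 kcal/mol in electronic energy to 21.0 kcal/mol in free energy: by +12.7 kcal/mol. By itself the entropy term is +12.2 kcal/mol: two molecules that moved freely are one unit at the saddle point, and that motion is now vibration. 615 reactions of the class are counted: their median correction is +13.8 kcal/mol, and four of five run from +12.6 kcal/mol to +15.3 kcal/mol; here it lies inside that range. For a further reaction of the class: its electronic barrier plus 13.8 kcal/mol, margin 1.5 kcal/mol: enough in at least four of five counted reactions. 8.3 kcal/mol plus 13.8 kcal/mol makes 22.1 kcal/mol; computed: 21.0 kcal/mol; the gap, 1.1 kcal/mol, lies inside the margin. The def2-SVP basis is too small for the bonds of oxidised sulfur. With the geometries unchanged, a better level, ωB97M-V/def2-TZVP, gives this step an electronic barrier of 18.8 kcal/mol.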